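`C[N:6]=[N+:7]=[N-:3].CCC(=O)/[CH:4]=[CH:9]\C>>CCC(=O)[C@@H:4]1[N:3]=[N:7][N:6](C)[C@@H:9]1C`

`C[N:6]=[N+:7]=[N-:3].C/[CH:9]=[CH:4]\[N+](=O)[O-]>>C[N:6]1[N:7]=[N:3][C@H:4]([N+](=O)[O-])[C@@H:9]1C`

Each of the two reactions drawn here, read from left to right, is a 1,3-dipolar cycloaddition of an azide to an alkene.

The one change between the two structures is the group on C4: the propanoyl member carries a propanoyl group there, a ketone carbonyl bearing an ethyl chain, and the nitro member carries a nitro group, bonded to C4 through its nitrogen. The rest of the drawing is shared. The azide in both members is methyl azide, a chain of three nitrogens, N6, N7 and N3, with the methyl group on N6. The alkene has its double bond between C4 and C9, and C9 bears a methyl group, drawn cis to the group on C4. In both members two new bonds form, N6-C9 and N3-C4, and no bond breaks. C9-C4 drops to a single bond, and N6-N7 drops to a single bond. So the changed group sits directly on an atom that gains a bond, while its own bonds stay as drawn. Each product is a five-membered ring of N3, N7, N6, C9 and C4, with a double bond between N3 and N7 and the methyl group still on N6. C4 keeps the propanoyl group in the propanoyl member's product and the nitro group in the nitro member's, and C9 keeps its methyl group.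

All barriers here come from one level, B3LYP-D3(BJ)/def2-SVP, in the gas phase; two barriers that lie 1.0 kcal/mol or less apart count as too close to call; one set of geometries, from B3LYP-D3(BJ)/def2-SVP, serves both kinds of energy, and the harmonic frequencies come from there too; a barrier means, for both members, the height above the separated molecules; 298.15 K and 1 atm, ideal gas, are the conditions of the free energies; the free energy, unlike the electronic energy, counts that two separate molecules give up free motion to reach one saddle point. In electronic energy one finds a barrier of 10.3 kcal/mol for the propanoyl member and of 11.6 kcal/mol for the nitro member: the propanoyl member has the lower barrier, by 1.3 kcal/mol. For the propanoyl member the barrier in free energy is 24.7 kcal/mol, for the nitro member it is 26.3 kcal/mol: the two lie 1.6 kcal/mol apart, and the propanoyl member has the lower barrier. The change from electronic energy to free energy moves the propanoyl member's barrier by +14.4 kcal/mol and the nitro member's by +14.7 kcal/mol; the nitro member's barrier less the propanoyl member's makes a gap of +1.3 kcal/mol before the change and of +1.6 kcal/mol after, a move of 0.3 kcal/mol. With 490 pairs of 505 reactions of this class counted, by size, the median move is 13.8 kcal/mol for a barrier and 0.5 kcal/mol for a gap, and eight gaps of ten move by 1.0 kcal/mol or less; counted over the 278 pairs whose gap is called in electronic energy: the same order in free energy in 222, the other order in none, too close to call in 56; the count takes in this pair too. If a further pair of this class is in question, carry the gap over from electronic energy to free energy unchanged and allow 1.0 kcal/mol, which covers eight cases of ten; a single barrier is another matter: its median move, 13.8 kcal/mol, is at least twice the gap's, 0.5 kcal/mol; the 1.0 kcal/mol comes from the spread of the gaps' moves and says nothing of the error of the harmonic treatment. With 0.3 kcal/mol, the move of this pair's gap lies within the allowance of 1.0 kcal/mol; and the order stands: the lower barrier is the propanoyl member's in electronic energy and in free energy.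

How often such an estimate holds was counted on some computed cases of the class; for further cases it may hold less often.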